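I start with `CC(=O)OC1CCC1`, labelled `C[C:7](=[O:9])[O:6][C@H:1]1CC[CH2:2]1`. I read what is drawn. C1 is a carbon of a four-membered ring and it bears the ester oxygen O6. O6 is bonded to C7. C7 bears a methyl group and the carbonyl oxygen O9. C2 is the ring carbon next to C1, and it bears H2.

Now the products. I get `C[C:7](=[O:6])[OH:9]` and `[CH:2]1=[CH:1]CC1`. So H2 ends on O9 and the acetate leaves the ring. I go through the bonds one by one. H2-O9 forms. H2-C2 breaks. C1-O6 breaks. C2-C1 rises to a double bond. O6-C7 rises to a double bond. C7-O9 drops to a single bond. I count the reacting atoms at the saddle point: C1, C2, H2, O9, C7, O6. They form a ring of six atoms there.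

The saddle point and the minima on both sides were optimised at B3LYP-D3(BJ)/def2-SVP. Every other level is a single point on those geometries. I need a convention before any energy: what follows is electronic energy at B3LYP-D3(BJ)/def2-SVP in the gas phase wherever nothing else is named, with each barrier counted from the reactant at its lowest located minimum.

What is open? How high is the barrier at the geometry's own level? What does going to each other level do to it? What does the dispersion term do?

I take the shifts one level at a time. I begin with the dispersion term: at B3LYP-D3(BJ)/def2-SVP, in electronic energy, the D3(BJ) dispersion term moves the barrier, counted from the reactant at its lowest located minimum, by 0.7 kcal/mol, which counts as about the same. I keep the name and take the other basis set: in electronic energy in the gas phase, the change from B3LYP-D3(BJ)/def2-SVP to B3LYP-D3(BJ)/def2-TZVP//B3LYP-D3(BJ)/def2-SVP moves the barrier, counted from the reactant at its lowest located minimum, by 0.3 kcal/mol, which counts as about the same. Next level in my order: in electronic energy in the gas phase, the change from B3LYP-D3(BJ)/def2-SVP to M06-2X/6-31G(d)//B3LYP-D3(BJ)/def2-SVP raises the barrier, counted from the reactant at its lowest located minimum, by 10.0 kcal/mol. Then the two that remain. For one of them, in electronic energy in the gas phase, the change from B3LYP-D3(BJ)/def2-SVP to ωB97X-D/def2-SVP//B3LYP-D3(BJ)/def2-SVP raises the barrier, counted from the reactant at its lowest located minimum, by 4.9 kcal/mol. For the other, in electronic energy in the gas phase, the change from B3LYP-D3(BJ)/def2-SVP to ωB97M-V/def2-TZVP//B3LYP-D3(BJ)/def2-SVP raises the barrier, counted from the reactant at its lowest located minimum, by 4.6 kcal/mol.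

Now the barriers themselves. I want them side by side for this one saddle point, and the calculation delivers them in one line: the barrier in electronic energy above the reactant at its lowest located minimum in the gas phase, always with the saddle point and the minima on both sides as optimised at B3LYP-D3(BJ)/def2-SVP, comes to 49.6 kcal/mol at B3LYP-D3(BJ)/def2-SVP, 50.2 kcal/mol at B3LYP/def2-SVP, 49.2 kcal/mol at B3LYP-D3(BJ)/def2-TZVP, 59.6 kcal/mol at M06-2X/6-31G(d), 54.2 kcal/mol at ωB97M-V/def2-TZVP and 54.5 kcal/mol at ωB97X-D/def2-SVP.

The reaction energies get their own paragraph. How do the separate products stand against the ester? At the geometry's own level I find a reaction energy in electronic energy between the separate, relaxed molecules of the two sides at B3LYP-D3(BJ)/def2-SVP in the gas phase that comes to 26.3 kcal/mol. With the dispersion term left out there is a reaction energy in electronic energy between the separate, relaxed molecules of the two sides at B3LYP/def2-SVP//B3LYP-D3(BJ)/def2-SVP in the gas phase that comes to 22.4 kcal/mol. The next entry is a reaction energy in electronic energy between the separate, relaxed molecules of the two sides at B3LYP-D3(BJ)/def2-TZVP//B3LYP-D3(BJ)/def2-SVP in the gas phase that comes to 21.9 kcal/mol. After that I note a reaction energy in electronic energy between the separate, relaxed molecules of the two sides at M06-2X/6-31G(d)//B3LYP-D3(BJ)/def2-SVP in the gas phase that comes to 31.1 kcal/mol. Then I have a reaction energy in electronic energy between the separate, relaxed molecules of the two sides at ωB97X-D/def2-SVP//B3LYP-D3(BJ)/def2-SVP in the gas phase that comes to 27.8 kcal/mol. I close the row with a reaction energy in electronic energy between the separate, relaxed molecules of the two sides at ωB97M-V/def2-TZVP//B3LYP-D3(BJ)/def2-SVP in the gas phase that comes to 24.2 kcal/mol.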